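`C=CC[N+:7](=[CH2:8])[O-:3].O=[N+]([O-])[CH:2]=[CH2:9]`

Student: When the nitrone and nitroethene close up to the ring, what happens along the way, bond by bond?

Let us begin with the bonds. Two new bonds are needed: C8-C9 forms, and O3-C2 forms. The partners are `C=CC[N+:7](=[CH2:8])[O-:3]` and `O=[N+]([O-])[CH:2]=[CH2:9]`, and what comes out is `C=CC[N:7]1[CH2:8][CH2:9][C@H:2]([N+](=O)[O-])[O:3]1`. In the nitrone, C8 is a methylene carbon drawn with a double bond to N7, and N7 carries the allyl group as well as O3, which bears the formal negative charge. In nitroethene, C9 is the methylene end of the alkene and C2 is the carbon that holds the nitro group. As drawn, C8-N7 drops to a single bond, and C9-C2 drops to a single bond as well. The product ring contains O3, N7, C8, C9 and C2, so it has five members, and the nitro group ends up on the carbon next to the ring oxygen. At the transition state the reacting atoms form a ring of five atoms, and the arrangement followed in this calculation is the exo one.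

That much can be read from the drawings. Three things remain open. How high is the barrier? Where on the path does the transition state lie? And do the two new bonds change together or one after the other?

Two conventions are needed for what comes next. For the bonds, bond orders are Wiberg bond orders in the IAO basis. For the energies, barriers are counted from the complex of the two partners; unless something else is named they are given in electronic energy, in the gas phase, at B3LYP-D3(BJ)/def2-SVP.

Now walk along the path from the reactant end, and keep your eye on the two gaps, the one between C8 and C9 and the one between O3 and C2. How wide are they at the start of the stretch, and what has the energy done there? In the calculation, 1% into the stretch of the path in which the bonds change, the electronic energy at B3LYP-D3(BJ)/def2-SVP in the gas phase stands at 2.0 kcal/mol above the complex of the two partners; C8-C9 is 2.65 Å long (bond order 0.09), O3-C2 is 2.51 Å long (0.08).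

The next thing to look for is the top of the profile. As for its position, the transition state lies at 38% of the stretch of the path in which the bonds change. The height of that top is a barrier in electronic energy above the complex of the two partners at B3LYP-D3(BJ)/def2-SVP in the gas phase that comes to 7.9 kcal/mol. On the same geometries, the second method yields a barrier in electronic energy above the complex of the two partners at ωB97M-V/def2-TZVP//B3LYP-D3(BJ)/def2-SVP in the gas phase that comes to 11.4 kcal/mol.

Then comes your question about the sequence of the two new bonds. The computed bond orders settle it: along the path O3-C2 lags behind C8-C9.

Finally, go to the product end and look at the same two distances again, now as ring bonds. There, 98% into the stretch of the path in which the bonds change, the electronic energy at B3LYP-D3(BJ)/def2-SVP in the gas phase stands at 23.0 kcal/mol below the complex of the two partners; C8-C9 is 1.55 Å long (bond order 0.97), O3-C2 is 1.49 Å long (0.93).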